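`N#C[C:8]1=[CH:6]CC[CH:4]=[CH:9]1.O=[N+]([O-])[CH:1]=[CH2:5]`

I start with the ring in which the bonds change. At the saddle point the reacting atoms C1, C5, C4, C9, C8 and C6 close a ring of six, in the exo shape. Let me check that against the drawn structures.

The diene is `N#C[C:8]1=[CH:6]CC[CH:4]=[CH:9]1`. C6 and C4 are its two ends, C8 and C9 its inner atoms, and C8 carries the cyano group. The other molecule is `O=[N+]([O-])[CH:1]=[CH2:5]`. C1 carries the nitro group, C5 is the methylene end. The product is `N#C[C:8]1=[CH:9][C@@H:4]2CC[C@H:6]1[C@@H:1]([N+](=O)[O-])[CH2:5]2`.

Now the bonds, one at a time. C6-C1 forms. C4-C5 forms. That makes two new bonds. C6-C8 drops to a single bond. C9-C4 drops to a single bond. C1-C5 drops to a single bond. C8-C9 rises to a double bond. In the product the nitro-bearing C1 stands next to C6, and C6 stands next to the cyano-bearing C8. Good, the step is clear.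

Next I need an energy, and that needs a convention. For what comes now, the level is B3LYP-D3(BJ)/def2-SVP in the gas phase and the energies are given in electronic energy, unless something else is named; a barrier is counted from the separated molecules. The saddle point and the minima on both sides were optimised there, and each other level is a single point on those structures.

What is open? How high is the barrier at the geometry's own level? What do the other two levels say for the same saddle point? What does the dispersion term do to the number?

I take the barriers in one go: the barrier in electronic energy above the separated molecules in the gas phase, always with the saddle point and the minima on both sides as optimised at B3LYP-D3(BJ)/def2-SVP, comes to 9.1 kcal/mol at B3LYP-D3(BJ)/def2-SVP, 20.0 kcal/mol at B3LYP/def2-SVP and 15.6 kcal/mol at M06-2X/def2-TZVP.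

The reaction energies get their own turn. The geometry's own level yields a reaction energy in electronic energy between the separate, relaxed molecules of the two sides at B3LYP-D3(BJ)/def2-SVP in the gas phase that comes to -42.1 kcal/mol. Leaving the dispersion term out, I find a reaction energy in electronic energy between the separate, relaxed molecules of the two sides at B3LYP/def2-SVP//B3LYP-D3(BJ)/def2-SVP in the gas phase that comes to -32.8 kcal/mol. The third level has a reaction energy in electronic energy between the separate, relaxed molecules of the two sides at M06-2X/def2-TZVP//B3LYP-D3(BJ)/def2-SVP in the gas phase that comes to -40.2 kcal/mol.

Now the shifts of the barrier against the geometry's own level, in the same order. For the dispersion term, at B3LYP-D3(BJ)/def2-SVP, in electronic energy, the D3(BJ) dispersion term lowers the barrier, counted from the separated molecules, by 10.9 kcal/mol. For the third level, going from B3LYP-D3(BJ)/def2-SVP to M06-2X/def2-TZVP//B3LYP-D3(BJ)/def2-SVP, in electronic energy in the gas phase, raises the barrier, counted from the separated molecules, by 6.5 kcal/mol.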